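`C[C:8]1=[C:4](c2ccc(C#N)cc2)[CH2:6][CH:5]=[CH:2][CH2:3]1`

A methyl group stands on C8 and a cyanophenyl group on C4, its cyano group para to the bond that joins the two rings, in `C[C:8]1=[C:4](c2ccc(C#N)cc2)[CH2:6][CH:5]=[CH:2][CH2:3]1>>C[c:8]1[c:4](-c2ccc(C#N)cc2)[cH:6][cH:5][cH:2][cH:3]1.[H][H]`. The step drawn here, read from left to right, is a loss of dihydrogen from a cyclohexa-1,4-diene to an arene.

How are the reacting atoms arranged in the reactant? It is `C[C:8]1=[C:4](c2ccc(C#N)cc2)[CH2:6][CH:5]=[CH:2][CH2:3]1`, and its six-membered carbon ring runs C8, C4, C6, C5, C2, C3 and back to C8. The two double bonds of this ring are C4-C8 and C2-C5. C6 and C3 are the two methylene carbons between them: C6 stands next to C4 and C5, and C3 stands next to C8 and C2. C6 bears H6 and a second hydrogen, and C3 bears H3 and a second hydrogen. C5 and C2 bear one hydrogen each and no other group.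

Which bonds to hydrogen change? H6-C6 breaks and C3-H3 breaks, one at each methylene carbon. H6-H3 forms, and these two hydrogens leave the ring as `[H][H]`.

What changes among the ring bonds? C6-C4, C6-C5, C8-C3 and C3-C2 are drawn as single bonds in the reactant, and each gains double-bond character. C4-C8 and C2-C5 are drawn as double bonds in the reactant and stand as bonds of an arene ring in the product.

What is new in the product? `C[c:8]1[cH:3][cH:2][cH:5][cH:6][c:4]1-c1ccc(C#N)cc1` holds that new arene ring, with the methyl group on C8, the cyanophenyl group on C4, and one hydrogen each on C6 and C3.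

Barriers from the reactant at its lowest located minimum, in electronic energy, in the gas phase, on geometries optimised at B3LYP-D3(BJ)/def2-SVP. From M06-2X/def2-TZVP to ωB97M-V/def2-TZVP this step's barrier goes from 50.3 kcal/mol to 49.7 kcal/mol: by -0.6 kcal/mol. The class's own record, 73 steps computed alike: a median move of -0.7 kcal/mol, eight of ten from -0.9 kcal/mol to -0.4 kcal/mol: this step lies inside that span. For a next step of this class computed alike: add the class's median to the barrier at M06-2X/def2-TZVP and allow for 0.3 kcal/mol: so near the sum came to the barrier at ωB97M-V/def2-TZVP in eight of ten or more of these steps. Tried on this step: 49.6 kcal/mol expected, 49.7 kcal/mol found at ωB97M-V/def2-TZVP: off by 0.1 kcal/mol, inside the allowance.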